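`C[C:9](C)=[CH2:3].O=[N+]([O-])c1cccc([C:10](=[O:5])[O:6][OH:7])c1>>C[C:9]1(C)[CH2:3][O:7]1.O=[N+]([O-])c1cccc([C:10]([OH:5])=[O:6])c1`

`C[C:9](C(F)F)=[CH2:3].O=[N+]([O-])c1cccc([C:10](=[O:5])[O:6][OH:7])c1>>C[C@:9]1(C(F)F)[CH2:3][O:7]1.O=[N+]([O-])c1cccc([C:10]([OH:5])=[O:6])c1`

As drawn, from left to right, either reaction is an epoxidation of an alkene by a peracid (the Prilezhaev reaction).

A single group separates the two drawings: C9 carries two methyl groups in the methyl member, and in the difluoromethyl member one of these is replaced by a difluoromethyl group, with the other methyl group staying in place. The changed group is therefore bonded directly to C9, an atom that gains a bond, and its own carbon takes part in no bond that forms or breaks. The alkene of the methyl member is isobutene. In both alkenes C3 is an unsubstituted methylene end, double-bonded to C9. The oxidant is the same in both reactions: meta-nitroperbenzoic acid, a benzene ring with a nitro group meta to the peracid group. In that group, C10 is double-bonded to O5 and single-bonded to O6, O6 is bonded to O7, and O7 bears H7. Three bonds form, C3-O7, C9-O7 and H7-O5, and two break, O7-H7 and O7-O6. C3-C9 drops to a single bond, C10-O5 drops to a single bond, and O6-C10 rises to a double bond. Each reaction gives an epoxide, a three-membered ring. The epoxide of the methyl member has two methyl groups on C9. That of the difluoromethyl member has one methyl and one difluoromethyl group there, which makes C9 a stereocentre, drawn as one enantiomer. The second product of both reactions is meta-nitrobenzoic acid.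

The energies at both levels rest on the geometries optimised at B3LYP-D3(BJ)/def2-SVP; either member's barrier starts from the separated molecules; two barriers that lie 1.0 kcal/mol or less apart count as too close to call; the barriers are given in electronic energy, in the gas phase.

At B3LYP-D3(BJ)/def2-SVP one finds a barrier of 8.0 kcal/mol for the methyl member and of 11.8 kcal/mol for the difluoromethyl member, a gap of 3.8 kcal/mol with the methyl member as the lower.

The methyl member's barrier stands at 18.3 kcal/mol and the difluoromethyl member's at 22.9 kcal/mol at ωB97M-V/def2-TZVP: the two lie 4.6 kcal/mol apart, and the methyl member has the lower barrier.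

With the change of level the methyl member's barrier moves by +10.3 kcal/mol and the difluoromethyl member's by +11.1 kcal/mol; taken as the difluoromethyl member's barrier less the methyl member's, the gap is +3.8 kcal/mol at B3LYP-D3(BJ)/def2-SVP and +4.6 kcal/mol at ωB97M-V/def2-TZVP, a move of 0.8 kcal/mol.

Across 474 counted pairs of 397 reactions in this class, barriers move by 11.5 kcal/mol in the median, gaps by 0.7 kcal/mol, each taken without its sign; in eight of ten pairs the gap moves by 1.3 kcal/mol at most; where the gap is called at B3LYP-D3(BJ)/def2-SVP, in 354 pairs, the order holds at ωB97M-V/def2-TZVP in 334, turns in 2 and is too close to call in 18; this pair is one of those counted.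

With a further pair of the class in view, the gap at B3LYP-D3(BJ)/def2-SVP stands for the gap at ωB97M-V/def2-TZVP, give or take 1.3 kcal/mol in eight cases of ten; a barrier by itself moves by 11.5 kcal/mol in the median, at least twice as far as a gap (0.7 kcal/mol); these numbers are on the change of level alone, not on how true either level is.

Worked on this pair: a move of 0.8 kcal/mol, within the allowance of 1.3 kcal/mol; and the order stands: the lower barrier is the methyl member's at B3LYP-D3(BJ)/def2-SVP and at ωB97M-V/def2-TZVP.

How often such an estimate holds was counted on some computed cases of the class; for further cases it may hold less often.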